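`Clc1cccc(/[CH:2]=[S+:6]/[O-:4])c1.CS[C:8]#[C:1]C`

Five atoms make up the ring in which the bonds change: C2, S6 and O4 of `Clc1cccc(/[CH:2]=[S+:6]/[O-:4])c1`, and C8 and C1 of `CS[C:8]#[C:1]C`. That much can be read off the drawings, and the drawings also show what stays open. The triple bond has two different ends: C8 carries the methylthio group and C1 the methyl group. The other molecule offers two ends as well: C2, which carries the chlorophenyl ring, and O4, with S6 between them. These ends can pair in two ways.

The methylthio-bearing carbon at carbon path is drawn as `Clc1cccc(/[CH:2]=[S+:6]/[O-:4])c1.CS[C:8]#[C:1]C>>CS[C:8]1=[C:1](C)[O:4][S:6][C@@H:2]1c1cccc(Cl)c1`. On this path C2-C8 forms and O4-C1 forms, and C8 ends up bonded to C2. Going round its product ring, one meets C2, C8, C1, O4 and S6.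

The methylthio-bearing carbon at oxygen path is drawn as `Clc1cccc(/[CH:2]=[S+:6]/[O-:4])c1.CS[C:8]#[C:1]C>>CS[C:8]1=[C:1](C)[C@H:2](c2cccc(Cl)c2)[S:6][O:4]1`. On this path C2-C1 forms and O4-C8 forms, and C8 ends up bonded to O4. Its product ring runs C2, C1, C8, O4 and S6.

In both products C2-S6 drops to a single bond, and C8 and C1 are joined by a double bond as drawn. Each path forms two new bonds, and a drawing hides how far they have come at the transition state. What has to be known? How far apart are the reacting atoms at each transition state? How much bond is there at those distances? How high is each barrier, counted from the same zero? And does either barrier stand clear of the other?

Distances come next. The optimised structure has 2.26 Å for C2-C8 and 2.14 Å for O4-C1 at the transition state of the methylthio-bearing carbon at carbon path. Do such distances stand for much bonding? A length alone leaves that open, and a bond order has to answer it. Here the bond orders are of Wiberg's kind, in the IAO basis, at B3LYP-D3(BJ)/def2-SVP. The two forming bonds have made 29% of their change in bond order on average at the transition state of the methylthio-bearing carbon at carbon path.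

The same questions go to the rival saddle point. Its structure has 2.04 Å for C2-C1 and 2.60 Å for O4-C8 at the transition state of the methylthio-bearing carbon at oxygen path. The two forming bonds have made 30% of their change in bond order on average. Which of its two new bonds has come further? At the transition state of the methylthio-bearing carbon at oxygen path, C2-C1 is further along than O4-C8.

Now the heights, and the convention has to be clear beforehand: energies are given in electronic energy at ωB97M-V/def2-TZVP//B3LYP-D3(BJ)/def2-SVP in the gas phase, unless something else is named, and a barrier is counted from the separated molecules. In the calculation, the barrier in electronic energy above the separated molecules at ωB97M-V/def2-TZVP//B3LYP-D3(BJ)/def2-SVP in the gas phase on the methylthio-bearing carbon at carbon path, 16.5 kcal/mol, and that on the methylthio-bearing carbon at oxygen path, 17.5 kcal/mol, are about the same. How wide is the gap between the two? The barrier in electronic energy above the separated molecules at ωB97M-V/def2-TZVP//B3LYP-D3(BJ)/def2-SVP in the gas phase of the methylthio-bearing carbon at oxygen path and that of the methylthio-bearing carbon at carbon path lie 1.0 kcal/mol apart, which counts as about the same. Can that gap name one path over the other? The methylthio-bearing carbon at carbon path and the methylthio-bearing carbon at oxygen path lie too close to name a winner.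

The barriers are one question, the structures of the transition states another. Where do these structures stand on the way from the separated molecules to the products? The transition state is early in both paths. Do the two new bonds keep in step on each path? The measure for that is the synchronicity: the synchronicity at the transition state of the methylthio-bearing carbon at oxygen path, 0.52, is smaller than that at the transition state of the methylthio-bearing carbon at carbon path, 0.91.

A further check concerns the two five-membered rings as products. The reaction energy in electronic energy between the separate, relaxed molecules of the two sides at ωB97M-V/def2-TZVP//B3LYP-D3(BJ)/def2-SVP in the gas phase on the methylthio-bearing carbon at carbon path, -55.7 kcal/mol, is lower than that on the methylthio-bearing carbon at oxygen path, -52.3 kcal/mol.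

Do the barriers look different at the level used for the geometries? That can be asked as well: the barrier in electronic energy above the separated molecules at B3LYP-D3(BJ)/def2-SVP in the gas phase on the methylthio-bearing carbon at carbon path, 7.0 kcal/mol, and that on the methylthio-bearing carbon at oxygen path, 6.1 kcal/mol, are about the same.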